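The forecaster could see the structures, the bonds that change, the level and the medium. It could see no number of the calculation. Drawn out, the step is `c1(n[c:4]([Cl:3])cc(n1)N)SCC1CCCCC1.c1ccc[c:9]([O-:5])c1>>c1(nc(n[c:4]([O:5][c:9]2ccccc2)c1)SCC1CCCCC1)N.[Cl-:3]`. In the substrate, C4 is a carbon of a six-membered ring that holds two nitrogens, and it bears Cl3. The same ring carries an amino group and a sulfur substituent. The phenoxide has its negative charge on O5. On the product side, O5 is bonded to both C4 and C9, and Cl3 stands alone as chloride. The bond C4-O5 forms and C4-Cl3 breaks. The change drawn is an attack of an anionic nucleophile at a halogen-bearing aromatic carbon.

The forecaster reasoned that the ring nitrogen next to C4 and the one para to it could take up the negative charge during attack. It thought the amino group would push electron density toward C4 and make that carbon less electrophilic. It judged the thioether to be a mild donor as well. The forecaster pictured the phenoxide as a delocalized, rather weak oxygen nucleophile. It expected the phenoxide to be held strongly at the start by contacts to the amino group or to the ring. The forecaster argued that part of that hold would have to be given up to reach C4, and that this would raise the barrier. The forecaster concluded that the substituents and the nucleophile would work against easy attack. For the transition state, the forecaster pictured O5 well bonded to C4 and C4-Cl3 only moderately stretched. It reasoned that a weak nucleophile and a deactivated ring would need a close approach of oxygen before chloride began to leave.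

Now the calculation. A neural network potential named OrbMol v2 gave energies and structures. Numbers mean gas-phase electronic energy, counted from the complex of the two partners. The step comes out with a barrier of 7.0 kcal/mol. The blind guess of 18.0 kcal/mol for the barrier lies 11.0 kcal/mol over the calculated value. On the energy side there is also a reaction energy of -29.3 kcal/mol from the first minimum to the last, where the products lie together as one complex. The start is one located arrangement of the partners, in one conformer, which need not be the lowest.

Now the bonds at the saddle point. GFN2-xTB yielded both the charges and the Wiberg bond orders. The calculated structure has a C4-O5 bond order of 0.43 in the transition structure, beside a C4-Cl3 bond order of 0.88 and a C9-O5 bond order of 1.25.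

Next, the lengths, beginning with the new bond. The optimised structures give C4-O5 measuring 1.36 Å at the end of the path, against a C4-O5 distance of 1.87 Å at the saddle. The guess of 1.85 Å for C4-O5 is 0.02 Å shorter than the calculated value.

Then the bond to chlorine. The calculation finds C4-Cl3 measuring 1.73 Å in the path's first minimum, against a C4-Cl3 distance of 1.80 Å in the transition state. The guess of 2.05 Å for C4-Cl3 is 0.25 Å longer than the calculated value. The potential imitates ωB97M-V in def2-TZVPD. To agree with DFT on like steps, the energy of the saddle point was lowered by three tenths of a kcal/mol.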